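The step as drawn is `C[N+:4](=[CH2:3])[N-:9]C(=O)C(F)(F)F.CCOC[C:5]#[CH:1]>>CCOC[C:5]1=[CH:1][CH2:3][N:4](C)[N:9]1C(=O)C(F)(F)F`, and its structures already tell which groups stand on the reacting atoms. N4 carries a methyl group and the positive charge, and it is drawn double-bonded to C3, a methylene end. N9 carries the negative charge and a trifluoroacetyl group, whose carbonyl carbon is bonded directly to it. In the other molecule, C1 is the terminal carbon of the triple bond and bears one hydrogen, while C5 bears a methylene group that leads through an oxygen to an ethyl group. Two new bonds form, C3-C1 and N9-C5. C3-N4 drops to a single bond, and C1-C5, drawn triple in the starting molecule, is drawn double in the product. The product is a ring of five atoms, running through C5, C1, C3, N4 and N9.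

The step drawn here, read from left to right, is a 1,3-dipolar cycloaddition of an azomethine imine to an alkyne.

The saddle point of this step and the minima on both sides were optimised at B3LYP-D3(BJ)/def2-SVP in the gas phase, and every other level named below is a single point on those geometries. How high is the barrier at the geometry's own level? What does each of the other levels do to that number, and by how much? And what becomes of the reaction energy from one level to the next? Throughout, here the level is B3LYP-D3(BJ)/def2-SVP in the gas phase, energies are told in electronic energy and a barrier is measured from the separated molecules, save where something else is named.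

The shifts come one at a time, each counted from the geometry's own level, with one functional taken after another and one basis set after another. Going from B3LYP-D3(BJ)/def2-SVP to B3LYP/6-31G(d)//B3LYP-D3(BJ)/def2-SVP, in electronic energy in the gas phase, raises the barrier, counted from the separated molecules, by 6.8 kcal/mol. The next single point keeps that functional on another basis set, and going from B3LYP-D3(BJ)/def2-SVP to B3LYP/def2-SVP//B3LYP-D3(BJ)/def2-SVP, in electronic energy in the gas phase, raises the barrier, counted from the separated molecules, by 9.0 kcal/mol. Turning to a new functional, going from B3LYP-D3(BJ)/def2-SVP to M06-2X/6-311+G(d,p)//B3LYP-D3(BJ)/def2-SVP, in electronic energy in the gas phase, raises the barrier, counted from the separated molecules, by 5.3 kcal/mol. With another basis set for that functional, going from B3LYP-D3(BJ)/def2-SVP to M06-2X/6-31G(d)//B3LYP-D3(BJ)/def2-SVP, in electronic energy in the gas phase, raises the barrier, counted from the separated molecules, by 2.1 kcal/mol. The remaining single point brings one further functional, and going from B3LYP-D3(BJ)/def2-SVP to ωB97X-D/def2-SVP//B3LYP-D3(BJ)/def2-SVP, in electronic energy in the gas phase, raises the barrier, counted from the separated molecules, by 3.3 kcal/mol.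

With the shifts set out, the barriers themselves can follow in the same order of levels, headed by the geometry's own level. On the geometries optimised at B3LYP-D3(BJ)/def2-SVP, the saddle point's and those of the minima on both sides, the barrier in electronic energy above the separated molecules in the gas phase comes to 4.2 kcal/mol at B3LYP-D3(BJ)/def2-SVP, 11.0 kcal/mol at B3LYP/6-31G(d), 13.2 kcal/mol at B3LYP/def2-SVP, 9.5 kcal/mol at M06-2X/6-311+G(d,p), 6.3 kcal/mol at M06-2X/6-31G(d) and 7.5 kcal/mol at ωB97X-D/def2-SVP.

The other end of the step remains to be placed, again level by level. At the geometry's own level the calculation arrives at a -62.7 kcal/mol reaction energy at B3LYP-D3(BJ)/def2-SVP in the gas phase, in electronic energy, between the separate, relaxed molecules of the two sides. The opening two single points in the order above come to a -54.8 kcal/mol reaction energy at B3LYP/6-31G(d)//B3LYP-D3(BJ)/def2-SVP in the gas phase, in electronic energy, between the separate, relaxed molecules of the two sides and a -54.6 kcal/mol reaction energy at B3LYP/def2-SVP//B3LYP-D3(BJ)/def2-SVP in the gas phase, in electronic energy, between the separate, relaxed molecules of the two sides. The next two stand at a -58.9 kcal/mol reaction energy at M06-2X/6-311+G(d,p)//B3LYP-D3(BJ)/def2-SVP in the gas phase, in electronic energy, between the separate, relaxed molecules of the two sides and a -65.7 kcal/mol reaction energy at M06-2X/6-31G(d)//B3LYP-D3(BJ)/def2-SVP in the gas phase, in electronic energy, between the separate, relaxed molecules of the two sides. The remaining single point closes the series with a -68.7 kcal/mol reaction energy at ωB97X-D/def2-SVP//B3LYP-D3(BJ)/def2-SVP in the gas phase, in electronic energy, between the separate, relaxed molecules of the two sides.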